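The two reactants are `C[S-:7]` and `Fc1ccc([CH2:8][Br:2])cc1`. In the first, S7 carries the formal negative charge and a single methyl group. In the second, C8 is a methylene carbon that holds Br2 on one side and a benzene ring on the other; the ring bears a fluorine atom at the position opposite the methylene group. The products are `C[S:7][CH2:8]c1ccc(F)cc1` and `[Br-:2]`.

Reading the drawn structures side by side shows what has to happen. S7-C8 forms, and C8-Br2 breaks. The negative charge, drawn on sulfur at the start, is drawn on bromide at the end. The methyl group, the ring and the fluorine are the same on both sides of the arrow.

Several things are open. Does the exchange at C8 pass through an intermediate? Where on the way does the transition state lie? How high is the barrier? And where does each of the two bonds stand at given points of the path?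

A word on conventions is needed at this stage: bond orders are Wiberg bond orders in the IAO basis and charges are IAO charges. For the energies, the level is B3LYP-D3(BJ)/ma-def2-SVP (with p functions on hydrogen) in a conductor-like polarizable continuum model of acetonitrile and the energies are given in electronic energy, unless something else is named; a barrier is counted from the complex of the two partners; the geometries were optimised in that medium too.

The shape of the path comes up as the opening question, and the computed profile settles it: the path runs in one stage.

Now the walk along it, starting on the reactant side. The things to watch at C8 are the distance to the incoming sulfur and the distance to the bromine that is still attached. In the calculation, 25% into the stretch of the path in which the bonds change, the electronic energy at B3LYP-D3(BJ)/ma-def2-SVP (with p functions on hydrogen) in a conductor-like polarizable continuum model of acetonitrile stands at 2.9 kcal/mol above the complex of the two partners; S7-C8 is 2.98 Å long (bond order 0.16), C8-Br2 is 2.26 Å long (0.65).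

Where is the top of the profile? Following the energy onward, the transition state lies at 31% of the stretch of the path in which the bonds change. In terms of the bonds, judged by how far the bond changes have come, the transition state is early.

How high is that top? The path's own profile has a 3.0 kcal/mol barrier in electronic energy above the complex of the two partners at B3LYP-D3(BJ)/ma-def2-SVP (with p functions on hydrogen) in a conductor-like polarizable continuum model of acetonitrile. A second functional, applied to the same geometries, yields a 7.8 kcal/mol barrier in electronic energy above the complex of the two partners at ωB97M-V/def2-TZVP//B3LYP-D3(BJ)/ma-def2-SVP (with p functions on hydrogen) in a conductor-like polarizable continuum model of acetonitrile.

At which points of the path do the two bonds reach the middle of their change? For the bond to bromine, C8-Br2 reaches half of its change at 39% of the stretch of the path in which the bonds change. For the bond to sulfur, S7-C8 reaches half of its change at 54% of that stretch.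

What remains is the product side. There the question at C8 is turned round: what is left of the contact to the departing bromide, and how does the link to sulfur compare with a finished single bond? On this side of the saddle point, 77% into the stretch of the path in which the bonds change, the electronic energy at B3LYP-D3(BJ)/ma-def2-SVP (with p functions on hydrogen) in a conductor-like polarizable continuum model of acetonitrile stands at 12.3 kcal/mol below the complex of the two partners; S7-C8 is 2.31 Å long (bond order 0.75), C8-Br2 is 2.87 Å long (0.08).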